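How far can the median of a class stand in for one of its members? The question is put to one reaction, and the drawings come before the numbers.

What happens in this reaction? The reactant `CC[C@@H]1[N:2](C)[CH2:7]1` is a three-membered ring of one nitrogen and two carbons. The nitrogen N2 carries a methyl group, one ring carbon carries an ethyl group, and the other ring carbon, C7, holds the hydrogen H7. In the product `CC[C@@H]1[NH+:2](C)[CH-:7]1` that hydrogen sits on the nitrogen. N2-H7 forms and C7-H7 breaks. N2 and C7 are direct neighbours, so the reacting atoms N2, H7 and C7 close a ring of three atoms at the transition state. As drawn, the product has a positive formal charge on N2 and a negative one on C7, and the ring of the molecule stays closed.

To which class does such a step belong, and over what are its numbers counted? The class is defined by the bonds that form and break (N2-H7 forms, and C7-H7 breaks), by one reactant molecule and by the data set of Grambow, Pattanaik and Green, computed anew at B3LYP-D3(BJ)/def2-SVP; nothing else is shared by rule. The numbers of the class are counted over 52 of the reactions of this class from the data set of Grambow, Pattanaik and Green that we have computed anew, drawn by lot, each with a path of our own that joins its two ends.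

Where does the moving hydrogen stand at the saddle points of the class? For the forming bond the spread is marked at one end by a 10th-percentile N2-H7 length of 1.15 Å at the transition states of the class and at the other by a 90th-percentile N2-H7 length of 1.27 Å.

What does the card say for the present case when this reaction itself is kept out of the count? On the side of the nitrogen, the class card's estimate of 1.18 Å for N2-H7 at the transition state, made without this reaction, came out 0.02 Å too long. On the side of the carbon, the class card's estimate of 1.39 Å for C7-H7 at the transition state, made without this reaction, came out 0.02 Å too short.

And the saddle point itself? The optimised structure has lengths of 1.16 Å for N2-H7 and 1.41 Å for C7-H7 at the transition state. As for its place on the path, the transition state is late.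

Now the energies can be asked about, and a convention is needed for them: the level is ωB97M-V/def2-TZVP//B3LYP-D3(BJ)/def2-SVP in the gas phase and the energies are given in electronic energy, unless something else is named; a barrier is counted from the minimum at the reactant end of the path.

How high do the barriers of the class lie? The anchor is a median barrier of the class of 69.9 kcal/mol in electronic energy above the minimum at the reactant end of the path. Toward the bottom of the spread stands a 10th-percentile barrier of the class of 63.2 kcal/mol. The products of the class are placed by a median reaction energy of the class of 50.1 kcal/mol in electronic energy.

How good is a median as a stand-in within the class itself? Tested on its own members, the card shows a mean absolute error of 6.9 kcal/mol for the card's own estimate of the barrier in electronic energy (the median of the other members), each member left out in turn. Counted another way, for 13% of the members the left-out estimate lies within two kcal/mol of the calculated barrier.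

What does that procedure yield for the hydrogen shift from C7 to N2 in this ring? Here the class card's estimate of 70.0 kcal/mol for the barrier in electronic energy above the minimum at the reactant end of the path at ωB97M-V/def2-TZVP//B3LYP-D3(BJ)/def2-SVP in the gas phase, made without this reaction, came out 3.9 kcal/mol too high.

What does the calculation on the reaction itself find? Between reactant and product lies a reaction energy of 49.2 kcal/mol in electronic energy between the minima at the two ends of the path at ωB97M-V/def2-TZVP//B3LYP-D3(BJ)/def2-SVP in the gas phase. The climb to the saddle point comes out as a barrier of 66.1 kcal/mol in electronic energy above the minimum at the reactant end of the path at ωB97M-V/def2-TZVP//B3LYP-D3(BJ)/def2-SVP in the gas phase.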